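How far along its path does the saddle point of the following step lie, and where does that place stand among the steps of its class?

The reaction as drawn is `COC(=O)[C@:6]12C[C@H](C(N)=O)[C@H:1]([CH:7]=[CH:8]1)[O:4][C:9]2=O>>COC(=O)[C:6]1=[CH:8][CH:7]=[CH:1][C@@H](C(N)=O)C1.O=[C:9]=[O:4]`. On the left, C6 carries a methyl ester group and has a ring methylene group beside it. C1 carries one hydrogen and has beside it a ring carbon that bears a primary amide group. The methylene group and the amide-bearing carbon are bonded to each other, and they form one bridge between C6 and C1. A second bridge is the alkene C8 and C7, with C8 bonded to C6 and C7 bonded to C1; each of these two carbons carries one hydrogen. The third bridge is a lactone unit: C9 is bonded to C6 and carries its own carbonyl oxygen, and O4 links C9 to C1. C6 and C1 are therefore the bridgeheads of the bicycle, the two atoms at which all three bridges meet.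

The step drawn here, read from left to right, is a retro-Diels-Alder loss of carbon dioxide from the bicyclic adduct of a 2-pyrone and an alkene.

Two bonds break in this step, C6-C9 and C1-O4, and each joins a bridgehead to an atom of the lactone bridge. The drawing shows no new connection between atoms. The lactone bridge leaves as `O=[C:9]=[O:4]`, whose two oxygens are O4 and the carbonyl oxygen of C9, and in that molecule O4-C9 rises to a double bond.

The remaining ring is `COC(=O)[C:6]1=[CH:8][CH:7]=[CH:1][C@@H](C(N)=O)C1`. In it, C6-C8 rises to a double bond, C7-C1 rises to a double bond, and C8-C7 drops to a single bond. C6 ends as an alkene carbon that still bears the ester group, so the ester carbonyl is attached directly to the new diene. C1 ends as an alkene carbon with its one hydrogen. The amide-bearing carbon and the methylene group stay saturated and keep their substituents. This carbocycle has six ring atoms, and its two double bonds are joined through one single bond. Reactant and products are all neutral, with no formal charge on any atom.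

At B3LYP-D3(BJ)/def2-SVP in the gas phase: electronic energies, counted from the minimum at the reactant end of the path; a bond's progress is the share made of its change in Wiberg bond order between the path's two ends. 28.9 kcal/mol up to the saddle point, -13.6 kcal/mol from end to end of the path. The saddle point in numbers: C6-C9 1.83 Å (bond order 0.55) and C1-O4 2.12 Å (bond order 0.29). At the saddle point the two breaking bonds have come 54% of their way on the mean; its class, 246 steps computed alike, has a median of 54%, with eight of ten from 53% to 55%: this step lies at that median. Up to a reaction energy of -9.5 kcal/mol, their median, these steps make up the more downhill half, with saddle points at a median of 54%; the other half at 54%: within a point of each other: in this class the two halves do not part; this step is of the more downhill half. Three classes computed alike, in the order of their median reaction energies, each with that median and with the median of how far the bonds have come at its saddle points: 80 steps of the kind an oxidation of a sulfide or thiophene at sulfur by a peracid: -41.9 kcal/mol, 26%; this step's own class, 246 steps: -9.5 kcal/mol, 54%; 51 steps of the kind a ring opening of an aziridine to an azomethine ylide: -1.2 kcal/mol, 58%. Of every 100 steps of this step's class 0 have the bond in C6-C9's place further along at the saddle point, 100 the one in C1-O4's place, and in 0 the two are level or no call can be made; in this step C1-O4 is the further along. On a next step of this step's class allow for one point to either side of the class's median: eight of ten or more of its steps lie within that. With the geometries unchanged, a better level, ωB97M-V/def2-TZVP, gives this step a barrier of 36.1 kcal/mol and a reaction energy of -9.1 kcal/mol. At ωB97M-V/def2-TZVP the median reaction energy for the oxidation of a sulfide or thiophene at sulfur by a peracid would be about -52 kcal/mol in place of -41.9 kcal/mol. At ωB97M-V/def2-TZVP the median reaction energy for the ring opening of an aziridine to an azomethine ylide would be about +7 kcal/mol in place of -1.2 kcal/mol, so over half of the steps counted for it are uphill, not downhill.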